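Let us start with what stands on the board. The reactant is `N[C:4](=O)[CH2:7]/[N:2]=[O+:3]\[CH2-:9]`. C4 is the carbonyl carbon of a primary amide group, and it is bonded to the methylene carbon C7. C7 is bonded to N2, N2 is drawn with a double bond to O3, and O3 carries a formal positive charge. The terminal methylene carbon C9 sits on O3 and carries the formal negative charge. The chain from C4 runs through C7, N2 and O3 to C9.

Now the product, `N[C:4](=O)[CH2:9][O:3][N:2]=[CH2:7]`. Here the amide carbon C4 is bonded to C9, and C7 has become a terminal methylene group on N2. So the amide group moves from one end of the chain to the other. C9-C4 forms. C4-C7 breaks. C7-N2, drawn single in the reactant, rises to a double bond, and N2-O3 drops to a single bond. The formal charges on O3 and C9 are gone in the product as drawn. At the saddle point the reacting atoms C4, C7, N2, O3 and C9 form a ring of five atoms.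

The saddle point and the minima on both sides of it were optimised at B3LYP-D3(BJ)/def2-SVP, in the gas phase. What we want to know is this: how high is the climb at that level, and what do the other two levels make of it on the same structures? How much does the energy released depend on the level we ask?

We need a convention before any value goes on the board: energies are given in electronic energy at B3LYP-D3(BJ)/def2-SVP in the gas phase, unless something else is named, and a barrier is counted from the minimum at the reactant end of the path.

Now the barriers, one level after another: with the saddle point and the minima on both sides kept as optimised at B3LYP-D3(BJ)/def2-SVP, the barrier in electronic energy above the minimum at the reactant end of the path in the gas phase comes to 21.7 kcal/mol at B3LYP-D3(BJ)/def2-SVP, 21.9 kcal/mol at M06-2X/def2-TZVP and 20.7 kcal/mol at ωB97M-V/def2-TZVP.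

Next, the reaction energies. For the geometry's own level we write down a reaction energy in electronic energy between the minima at the two ends of the path at B3LYP-D3(BJ)/def2-SVP in the gas phase that comes to -38.9 kcal/mol. The second level in our row yields a reaction energy in electronic energy between the minima at the two ends of the path at M06-2X/def2-TZVP//B3LYP-D3(BJ)/def2-SVP in the gas phase that comes to -44.1 kcal/mol. The third one yields a reaction energy in electronic energy between the minima at the two ends of the path at ωB97M-V/def2-TZVP//B3LYP-D3(BJ)/def2-SVP in the gas phase that comes to -44.3 kcal/mol.

Finally we turn to the shifts of the barrier, in the same order of levels. Set against B3LYP-D3(BJ)/def2-SVP, M06-2X/def2-TZVP//B3LYP-D3(BJ)/def2-SVP moves the barrier, counted from the minimum at the reactant end of the path, by 0.2 kcal/mol, which counts as about the same, both in electronic energy in the gas phase. Set against B3LYP-D3(BJ)/def2-SVP, ωB97M-V/def2-TZVP//B3LYP-D3(BJ)/def2-SVP moves the barrier, counted from the minimum at the reactant end of the path, by 1.0 kcal/mol, which counts as about the same, both in electronic energy in the gas phase.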